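`COc1ccc([CH:1]=[N+:3]=[N-:6])cc1.FC(F)(F)[C:8]#[CH:4]`

What has to be known about this step, and what can simply be read from the drawing? Begin with the ring. The reacting atoms form a ring of five at the transition state: C1, N3 and N6 from one partner, C4 and C8 from the other. The partner with three of them is `COc1ccc([CH:1]=[N+:3]=[N-:6])cc1`, where C1 bears a hydrogen and the methoxyphenyl ring, N3 carries the formal positive charge and N6 the formal negative one. The partner with two is `FC(F)(F)[C:8]#[CH:4]`, an alkyne whose C8 bears the trifluoromethyl group and whose C4 bears a hydrogen. The product is `COc1ccc([C@H:1]2[N:3]=[N:6][CH:4]=[C:8]2C(F)(F)F)cc1`.

Reading the two sides against each other settles the bookkeeping. C1-C8 forms. N6-C4 forms. C1-N3 drops to a single bond, and the triple bond C8-C4 is drawn as a double bond in the product. The carbon that holds the aryl group ends up next to the carbon that holds the trifluoromethyl group.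

The drawing is silent on everything else, and a sceptic has to ask. Where on the path does the transition state lie? How far have the two new bonds come there? Do the changes run in one stage or in several? How high is the barrier?

Any answer needs its conventions in place. As to the units of the argument, the charges are IAO charges and the bond orders are of Wiberg's kind, in the IAO basis. As to the energies, energies are given in electronic energy at B3LYP-D3(BJ)/def2-SVP in the gas phase, unless something else is named, and a barrier is counted from the complex of the two partners.

Start at the reactant end and look at the two gaps that must close, from C1 to C8 and from N6 to C4: at 1% of the stretch of the path in which the bonds change the electronic energy at B3LYP-D3(BJ)/def2-SVP in the gas phase is 6.0 kcal/mol above the complex of the two partners, with C1-C8 at 2.67 Å (bond order 0.06), N6-C4 at 2.64 Å (0.06).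

The next thing to ask for is the top of the path. In the calculation, the transition state lies at 34% of the stretch of the path in which the bonds change. By the criterion of bond change, judged by how far the bond changes have come, the transition state is early. What of the two new bonds at that place? The computed bond orders say that at the transition state, C1-C8 and N6-C4 are about equally far along.

Beyond the top, the same two distances are worth a second look, at a place further toward the product: at 51% of the stretch of the path in which the bonds change the electronic energy at B3LYP-D3(BJ)/def2-SVP in the gas phase is 7.8 kcal/mol above the complex of the two partners, with C1-C8 at 2.07 Å (bond order 0.50), N6-C4 at 2.12 Å (0.48).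

Is there a pause anywhere, a place where one set of changes ends and another starts? The answer of the calculation is that along the path the bonds change in one stage.

That leaves the height. The path's own top corresponds to a barrier of 12.1 kcal/mol in electronic energy above the complex of the two partners at B3LYP-D3(BJ)/def2-SVP in the gas phase. A single number from a single method deserves a check, and energies on the same geometries with a second method yield a barrier of 14.0 kcal/mol in electronic energy above the complex of the two partners at ωB97M-V/def2-TZVP//B3LYP-D3(BJ)/def2-SVP in the gas phase.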